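`C/[N:8]=[C:9](\C)[O:6][c:5]1ccc(C2CC2)cc1>>C[N:8]([C:9](C)=[O:6])[c:5]1ccc(C2CC2)cc1`

`C/[N:8]=[C:9](\C)[O:6][c:5]1ccccc1>>C[N:8]([C:9](C)=[O:6])[c:5]1ccccc1`

The two reactions shown share their class: either one, taken from left to right as drawn, is a Chapman rearrangement.

The two members differ in one group: the cyclopropyl member carries a cyclopropyl group where the hydrogen member carries a hydrogen atom. On both sides of each reaction, this position is the ring carbon para to C5, three ring bonds from that atom. C5 is an atom whose bonds change; the varied group stands neither on such an atom nor next to one. The left-hand side of each reaction is an aryl imidate. Its benzene ring is bonded through C5 to O6, O6 is bonded to C9, and C9 carries a methyl group and is double-bonded to N8, which bears a methyl group of its own. The right-hand side is a tertiary amide, in which N8 is bonded to C5, to C9 and to its methyl group, and C9 is double-bonded to O6. The right-hand side has the new bond C5-N8, and C5-O6 is lost. O6-C9 rises to a double bond, and C9-N8 drops to a single bond.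

For both members the reaction energy is taken between the reactant and the product, each at its lowest located minimum, right-hand side less left-hand side; the four reaction energies are computed at B3LYP-D3(BJ)/def2-SVP for the gas phase; lower means more negative or less positive, and a lower member is named only where the two differ by more than 1.0 kcal/mol; the structures of reactants and products were optimised once, at B3LYP-D3(BJ)/def2-SVP, and their harmonic frequencies come from that level too; free energy is meant at 298.15 K, with each molecule as an ideal gas at 1 atm.

The cyclopropyl member's reaction energy in electronic energy amounts to -19.1 kcal/mol, the hydrogen member's to -21.3 kcal/mol: a difference of 2.2 kcal/mol, and the hydrogen member lies lower.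

Taken in free energy, the reaction energy is -17.1 kcal/mol in the cyclopropyl member's case and -20.6 kcal/mol in the hydrogen member's: the hydrogen member is lower in reaction energy by 3.5 kcal/mol.

Subtracting the cyclopropyl member's reaction energy from the hydrogen member's gives the energy of a formal exchange: the hydrogen member's reaction forwards, the cyclopropyl member's backwards.

As the kind of energy changes, the cyclopropyl member's reaction energy shifts by +2.0 kcal/mol, the hydrogen member's by +0.7 kcal/mol; with its sign, the difference is -2.2 kcal/mol before and -3.5 kcal/mol after the change, 1.3 kcal/mol apart.

Within the class (178 counted pairs from 132 reactions), this change of the kind of energy shifts a reaction energy by 1.0 kcal/mol and the difference within a pair by 0.5 kcal/mol, median sizes; in eight pairs out of ten the difference changes by at most 0.9 kcal/mol; a lower member can be named in electronic energy in 67 pairs: in free energy the same member is lower in 55, the other in none, and the call is too close in 12; this pair is part of that count.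

For one more pair from the class, take the difference as it stands in electronic energy and use that value in free energy: eight pairs out of ten stay within 0.9 kcal/mol; the ranking is kept in 55 of 67 ranked pairs; the 0.5 kcal/mol of a difference compares with 1.0 kcal/mol for a reaction energy on its own: at least double; agreement between the two settings is counted; the accuracy of the harmonic treatment is a separate matter.

This pair's own difference changes by 1.3 kcal/mol between the two settings, outside the rule's 0.9 kcal/mol; the hydrogen member stays the lower member, in electronic energy and in free energy.

How often such an estimate holds was counted on some computed cases of the class; for further cases it may hold less often.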